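Which bonds have to be made, and which broken, in `Clc1cccc([C:6]([CH:1]=[C:8]=[O:9])=[O:3])c1.C1C[C:10](=[O:7])C1>>Clc1cccc([C:6]2=[CH:1][C:8](=[O:9])[O:7][C:10]3(CCC3)[O:3]2)c1`? Two bonds form, O3-C10 and C8-O7. No bond is drawn as lost outright: C10-O7 drops to a single bond, O3-C6 drops to a single bond, C1-C8 drops to a single bond, and C6-C1 rises to a double bond. As drawn, from left to right, this step is a [4+2] cycloaddition of an alpha-oxoketene with a carbonyl compound to a 1,3-dioxin-4-one. C8 of the alpha-oxoketene takes up O7 of cyclobutanone, and O3 of the alpha-oxoketene is joined to C10, the carbonyl carbon of cyclobutanone.

What has to be known next? How high is the saddle point between these two ends, and what does a quoted height mean: which kind of energy, and counted from where? A height has no meaning until those questions are settled. Energies are given in electronic energy at ωB97M-V/def2-TZVP//B3LYP-D3(BJ)/def2-SVP in the gas phase, unless something else is named, and a barrier is counted from the separated molecules.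

On that footing, the step has a barrier of 2.4 kcal/mol in electronic energy above the separated molecules at ωB97M-V/def2-TZVP//B3LYP-D3(BJ)/def2-SVP in the gas phase. Can that number stand alone, though? It leaves out the vibrations of the molecules and of the saddle point. The first correction brings a barrier of 4.4 kcal/mol in electronic energy with zero-point energy above the separated molecules at ωB97M-V/def2-TZVP//B3LYP-D3(BJ)/def2-SVP in the gas phase. Next comes a barrier of 3.6 kcal/mol in enthalpy above the separated molecules at ωB97M-V/def2-TZVP//B3LYP-D3(BJ)/def2-SVP in the gas phase.

What does a sceptic need before speaking of a rate? The free energy of activation is the free-energy gap between the saddle point and its starting state, and it is the quantity that enters a rate expression. The calculation arrives at a barrier of 18.5 kcal/mol in free energy (harmonic, 1 atm) above the separated molecules at ωB97M-V/def2-TZVP//B3LYP-D3(BJ)/def2-SVP in the gas phase. How much depends on the handling of the low modes? The alternative treatment yields a barrier of 18.5 kcal/mol in free energy (low modes after Grimme, 1 atm) above the separated molecules at ωB97M-V/def2-TZVP//B3LYP-D3(BJ)/def2-SVP in the gas phase. And what of the standard state? A change of that convention brings a barrier of 16.6 kcal/mol in free energy (harmonic, 1 M) above the separated molecules at ωB97M-V/def2-TZVP//B3LYP-D3(BJ)/def2-SVP in the gas phase. With both choices made, the step shows a barrier of 16.6 kcal/mol in free energy (low modes after Grimme, 1 M) above the separated molecules at ωB97M-V/def2-TZVP//B3LYP-D3(BJ)/def2-SVP in the gas phase.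

One assumption remains to be examined: that the count begins at the separated molecules. Is there a second starting point? The step also has a barrier of 9.6 kcal/mol in electronic energy above the complex of the two partners at ωB97M-V/def2-TZVP//B3LYP-D3(BJ)/def2-SVP in the gas phase. What does the same zero give for the free energy? The saddle point stands at a barrier of 12.9 kcal/mol in free energy (low modes after Grimme, 1 atm) above the complex of the two partners at ωB97M-V/def2-TZVP//B3LYP-D3(BJ)/def2-SVP in the gas phase. Under the other standard state, the step has a barrier of 12.9 kcal/mol in free energy (low modes after Grimme, 1 M) above the complex of the two partners at ωB97M-V/def2-TZVP//B3LYP-D3(BJ)/def2-SVP in the gas phase.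

Where does the path lead once both new bonds stand? The step has a reaction energy of -22.0 kcal/mol in electronic energy between the minima at the two ends of the path at ωB97M-V/def2-TZVP//B3LYP-D3(BJ)/def2-SVP in the gas phase. The path also shows a reaction energy of -21.3 kcal/mol in electronic energy between the minima at the two ends of the path at B3LYP-D3(BJ)/def2-SVP in the gas phase.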